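A: Start with `N[c:1]1[nH][cH:7][cH:2][cH:6]1`. It is a five-membered ring holding one nitrogen that bears a hydrogen. C1 carries the amino group and sits next to that ring nitrogen. C7 sits on the nitrogen's other side and carries only a hydrogen. C2 and C6 make up the back of the ring.

B: And the product?

A: `N[C:1]12N[CH:7]1[CH:2]=[CH:6]2`. One bond forms, C1-C7, straight across the ring nitrogen, and none breaks. So C1, C7 and the nitrogen close a three-membered ring, and C1, C7, C2 and C6 close a four-membered one that shares the new bond. As drawn, C6-C2 rises to a double bond. C1 ends up saturated, with both nitrogens attached to it.

B: What would one expect for the cost, from the drawings alone?

A: The forecaster reasoned that the delocalised ring would be given up for one localised double bond and one new single bond in two small fused rings. It thought that the amino group would make the ring still more reluctant to localise. The product was expected to lie well above the reactant, and the reverse opening was expected to need little on top. The forecaster inferred the forward barrier by adding those two contributions.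

B: And the position of the saddle point?

A: The forecaster argued that so costly a step should have a transition state close to the product, with the new bond near its final length. It pictured a single motion with one saddle point, so the path should show no second phase.

B: Then let us walk the path. Conventions, please.

A: For the energies: unless something else is named, an energy here is an electronic energy at B3LYP-D3(BJ)/def2-SVP in the gas phase, and a barrier is counted from the minimum at the reactant end of the path. For the bonding, by bond order is meant the Wiberg bond order in the IAO basis.

B: Where do C1 and C7 stand at the start of the stretch that matters?

A: 2% into the stretch of the path in which the bonds change, the electronic energy at B3LYP-D3(BJ)/def2-SVP in the gas phase stands at 94.8 kcal/mol above the minimum at the reactant end of the path; C1-C7 is 2.01 Å long (bond order 0.18).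

B: What does the top of the path come to?

A: The calculation finds a 98.7 kcal/mol barrier in electronic energy above the minimum at the reactant end of the path at B3LYP-D3(BJ)/def2-SVP in the gas phase. On the same geometries the second method returns a 96.0 kcal/mol barrier in electronic energy above the minimum at the reactant end of the path at ωB97M-V/def2-TZVP//B3LYP-D3(BJ)/def2-SVP in the gas phase.

B: How does that sit with the estimate?

A: On the height, the blind forecast of 72.0 kcal/mol for the barrier in electronic energy above the minimum at the reactant end of the path at B3LYP-D3(BJ)/def2-SVP in the gas phase lies 26.7 kcal/mol under the calculated value.

B: Where along the bond changes is that top?

A: The transition state lies at 35% of the stretch of the path in which the bonds change. The blind forecast that the transition state would be late does not hold: judged by how far the bond changes have come, the transition state is central.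

B: Now look at the same pair of carbons at the far end of the stretch.

A: 98% into the stretch of the path in which the bonds change, the electronic energy at B3LYP-D3(BJ)/def2-SVP in the gas phase stands at 85.9 kcal/mol above the minimum at the reactant end of the path; C1-C7 is 1.53 Å long (bond order 0.88).

B: Is there any second phase between those two points?

A: Regarding the shape of the path, the blind forecast that the path would run in one stage holds: the path has a single stage.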